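Groups next to the metal first, then the rest, all read off this step: `Cc1ccc(C(=O)N2CCC[C@@H]2c2cc[c:1]([I:3])cc2)cc1.[Cu:2]<-1(<-[n]2c(cc(cc2)C(C)(C)C)-c2cc(C(C)(C)C)cc[n]21)[N:4]1C(=O)CCC1>>[Cu:2]<-1([I:3])(<-[n]2c(cc(cc2)C(C)(C)C)-c2[n]1ccc(c2)C(C)(C)C)([N:4]1CCCC1=O)[c:1]1ccc([C@H]2CCCN2C(c2ccc(C)cc2)=O)cc1`

At the start Cu2 carries di-tert-butylbipyridine and a deprotonated pyrrolidinone. Coordinates and energies were obtained with OrbMol v2, a neural network potential. The bipyridine reaches Cu2 through both of its ring nitrogens, and each of its pyridine rings carries a tert-butyl group. The lactam ring reaches Cu2 through N4, the nitrogen bonded to its carbonyl carbon. Those groups are all that Cu2 holds in the drawing of the start.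

The other partner is an aryl iodide: I3 sits on C1 of a benzene ring, and the para carbon of that ring carries a pyrrolidine ring through the carbon next to its nitrogen. That nitrogen bears a para-methylbenzoyl group. The two molecules make up one complex at the start. At the start the aryl halide lies beside the complex and is not bound to Cu2, so the barrier holds its whole approach.

What happens here is the cleavage of an aryl-halogen bond at a neutral copper complex, an oxidative addition. In the drawing Cu2-C1 and Cu2-I3 form while C1-I3 breaks. The bipyridine and N4 stay on the metal from start to end of the drawing.

The drawing leaves some things open, and I want them in front of me before I read any numbers. How far has C1-I3 stretched by the saddle point? Does Cu2 already hold C1 and I3 firmly there, or does one of them lag? What happens to the angles at the metal, and to the bond to N4? Which spin state was used? And does the end lie above or below the start?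

The breaking bond comes first. C1-I3 reads 2.40 Å in the transition structure, against 2.09 Å at the start and 3.06 Å at the end. Then the new contacts on the metal. At the saddle point Cu2-C1 is 2.07 Å, at the end 1.90 Å. At the transition state Cu2-I3 is 2.55 Å, at the end 2.50 Å. Now the lactam nitrogen and the angles. At the saddle point Cu2-N4 is 1.98 Å, at the end 1.89 Å. The angle C1-Cu2-I3 goes from 62° in the transition structure to 87° at the end. The angle N4-Cu2-C1 is 91° in the transition structure and 83° at the end.

Now the energies. OrbMol v2 was fitted to ωB97M-V/def2-TZVPD; a small network trained at this level on similar steps corrected its electronic energies. All three points were computed with paired spins, as a singlet. Values are gas-phase electronic energy, measured from the starting minimum. Reaching the saddle point takes a climb of 29.9 kcal/mol to the saddle point. A single conformer and arrangement of the partners was followed, and a lower one may exist. The end lies 24.5 kcal/mol above the start. The electronic energies hold no zero-point energy. One nitrogen of the chelating ligand is held only loosely by copper once this step has ended.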